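Look at what sits on the reacting atoms in `O=C1CC[N+:3](=[CH2:2])[N-:9]1.CCC[CH:7]=[CH2:5]>>CCC[C@H:7]1[N:9]2C(=O)CC[N:3]2[CH2:2][CH2:5]1`. N3 carries the positive charge and a bare methylene end, C2. Its ring neighbour N9 carries the negative charge and stands next to the ring carbonyl. On the alkene, C7 bears the propyl chain and C5 is a bare methylene end.

The step drawn here, read from left to right, is a 1,3-dipolar cycloaddition of an azomethine imine to an alkene. Two bonds form, C2-C5 and N9-C7, and a new ring closes. C2-N3 drops to a single bond. C5-C7 drops to a single bond.

How hard should that be, and how much energy should it release? The forecaster expected the unactivated alkene and the carbonyl-stabilised dipole to raise the barrier. The forecaster reasoned that trading two pi bonds for two sigma bonds should make the step exothermic. It expected the end of the charge separation to add to that. It expected the lost delocalisation of the anionic nitrogen into the carbonyl to temper that.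

Now to the calculation: what follows is electronic energy at ωB97M-V/def2-TZVP on geometries from B3LYP-D3(BJ)/def2-SVP in the gas phase, with each barrier counted from the separated molecules, wherever nothing else is named. The climb to the saddle point comes out as a 7.9 kcal/mol barrier above the separated molecules, in electronic energy at ωB97M-V/def2-TZVP//B3LYP-D3(BJ)/def2-SVP in the gas phase. The blind forecast of 16.0 kcal/mol for the barrier in electronic energy above the separated molecules at ωB97M-V/def2-TZVP//B3LYP-D3(BJ)/def2-SVP in the gas phase lies 8.1 kcal/mol over the calculated value.

Other numbers belong to the same saddle point. Next on the ladder comes a 9.5 kcal/mol barrier above the separated molecules, in electronic energy with zero-point energy at ωB97M-V/def2-TZVP//B3LYP-D3(BJ)/def2-SVP in the gas phase. Then comes an 8.9 kcal/mol barrier above the separated molecules, in enthalpy at ωB97M-V/def2-TZVP//B3LYP-D3(BJ)/def2-SVP in the gas phase. One rung on, the calculation shows a 22.8 kcal/mol barrier above the separated molecules, in free energy (harmonic, 1 atm) at ωB97M-V/def2-TZVP//B3LYP-D3(BJ)/def2-SVP in the gas phase. The rung after that is a 23.1 kcal/mol barrier above the separated molecules, in free energy (low modes after Grimme, 1 atm) at ωB97M-V/def2-TZVP//B3LYP-D3(BJ)/def2-SVP in the gas phase.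

The standard state of a free energy for dissolved molecules is the reference concentration to which each species is referred. With that change of reference, the climb reads a 20.9 kcal/mol barrier above the separated molecules, in free energy (harmonic, 1 M) at ωB97M-V/def2-TZVP//B3LYP-D3(BJ)/def2-SVP in the gas phase. Beside it stands a 21.2 kcal/mol barrier above the separated molecules, in free energy (low modes after Grimme, 1 M) at ωB97M-V/def2-TZVP//B3LYP-D3(BJ)/def2-SVP in the gas phase.

Now the method. Level after level on the same structures (the saddle point and the minima on both sides, from B3LYP-D3(BJ)/def2-SVP), the barrier in electronic energy above the separated molecules in the gas phase reads 3.2 kcal/mol at B3LYP-D3(BJ)/def2-SVP, 7.3 kcal/mol at ωB97X-D/6-311+G(d,p), 5.2 kcal/mol at ωB97X-D/def2-SVP, 9.3 kcal/mol at ωB97X-D/def2-TZVP and 7.9 kcal/mol at ωB97M-V/def2-TZVP. Each of these can be set against the starting value. For the first pair, set against B3LYP-D3(BJ)/def2-SVP, ωB97X-D/def2-SVP//B3LYP-D3(BJ)/def2-SVP raises the barrier, counted from the separated molecules, by 2.0 kcal/mol; both barriers are in electronic energy in the gas phase. The second pair reads like this: set against B3LYP-D3(BJ)/def2-SVP, ωB97X-D/6-311+G(d,p)//B3LYP-D3(BJ)/def2-SVP raises the barrier, counted from the separated molecules, by 4.1 kcal/mol; both barriers are in electronic energy in the gas phase. In the third pair, set against B3LYP-D3(BJ)/def2-SVP, ωB97X-D/def2-TZVP//B3LYP-D3(BJ)/def2-SVP raises the barrier, counted from the separated molecules, by 6.1 kcal/mol; both barriers are in electronic energy in the gas phase.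

Solvent comes in last. At B3LYP-D3(BJ)/def2-SVP, in electronic energy, a conductor-like polarizable continuum model of toluene in place of the gas phase raises the barrier, counted from the separated molecules, by 2.1 kcal/mol; at B3LYP-D3(BJ)/def2-SVP, in electronic energy, the SMD (solvation model based on density) continuum model of toluene in place of the gas phase raises the barrier, counted from the separated molecules, by 1.6 kcal/mol. The other solvent comes next: at B3LYP-D3(BJ)/def2-SVP, in electronic energy, a conductor-like polarizable continuum model of acetonitrile in place of the gas phase raises the barrier, counted from the separated molecules, by 4.1 kcal/mol; at B3LYP-D3(BJ)/def2-SVP, in electronic energy, the SMD (solvation model based on density) continuum model of acetonitrile in place of the gas phase raises the barrier, counted from the separated molecules, by 3.4 kcal/mol.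

That leaves where the step leads. On this end of the step, the blind forecast of -38.0 kcal/mol for the reaction energy in electronic energy between the separate, relaxed molecules of the two sides at ωB97M-V/def2-TZVP//B3LYP-D3(BJ)/def2-SVP in the gas phase lies 8.9 kcal/mol over the calculated value. The path ends at a reaction energy of -39.4 kcal/mol between the minima at the two ends of the path, in electronic energy at ωB97M-V/def2-TZVP//B3LYP-D3(BJ)/def2-SVP in the gas phase. The separate molecules show a reaction energy of -46.9 kcal/mol between the separate, relaxed molecules of the two sides, in electronic energy at ωB97M-V/def2-TZVP//B3LYP-D3(BJ)/def2-SVP in the gas phase. The calculation also has a reaction energy of -35.7 kcal/mol between the minima at the two ends of the path, in electronic energy at B3LYP-D3(BJ)/def2-SVP in the gas phase.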